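`C[Si](C)(C)[CH:8]=[N+:7]=[N-:9].N#CC[C:2]#[CH:1]>>C[Si](C)(C)[C@@H:8]1[N:7]=[N:9][CH:1]=[C:2]1CC#N`

`[CH2:8]=[N+:7]=[N-:9].N#CC[C:2]#[CH:1]>>N#CC[C:2]1=[CH:1][N:9]=[N:7][CH2:8]1`

The two reactions shown share their class: either one, taken from left to right as drawn, is a 1,3-dipolar cycloaddition of a diazo compound to an alkyne.

The single change between the two structures is the group on C8: the trimethylsilyl member has a trimethylsilyl group at that carbon, and the hydrogen member has a hydrogen atom there. On the left-hand side of each reaction stand two separate molecules. One is the diazo compound, with the atom chain C8, N7, N9, a positive formal charge on N7 and a negative formal charge on N9. The other is an alkyne, whose terminal carbon C1 is joined by a triple bond to C2, and C2 bears a cyanomethyl group. On the right-hand side of each reaction stands one molecule, with a ring of five atoms: C8, N7, N9, C1 and C2. Two bonds are new, C8-C2 and N9-C1. C8-N7 drops to a single bond. C2-C1 is a double bond on the right-hand side, and the two formal charges are gone. The varied group stands directly on an atom whose bonds change, on both sides of the reaction: on the diazo carbon at the left, and on the ring carbon C8, bonded to N7 and C2, at the right.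

For both members the reaction energy is taken between the separate, relaxed molecules of the two sides, right-hand side less left-hand side; the same structures, optimised at B3LYP-D3(BJ)/def2-SVP, are used for both kinds of energy, and the harmonic frequencies come from that level; the four reaction energies are computed at B3LYP-D3(BJ)/def2-SVP for the gas phase; two reaction energies within 1.0 kcal/mol of each other are too close to call; otherwise the more negative one is named as the lower; each free energy is that of ideal gases at 1 atm and 298.15 K; where two molecules become one, the free motion of two is traded for vibration in one, and the entropy so lost puts the reaction energy in free energy above the electronic one.

In electronic energy, -58.4 kcal/mol is computed as the reaction energy of the trimethylsilyl member, -55.9 kcal/mol as that of the hydrogen member; the two differ by 2.5 kcal/mol, with the trimethylsilyl member the lower.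

In free energy the trimethylsilyl member shows a reaction energy of -39.6 kcal/mol, the hydrogen member one of -38.5 kcal/mol; the difference comes to 1.1 kcal/mol, and the lower value belongs to the trimethylsilyl member.

The difference, the hydrogen member's reaction energy less the trimethylsilyl member's, is itself a reaction energy: that of a formal exchange, the hydrogen member's reaction run forwards and the trimethylsilyl member's run backwards.

From electronic energy to free energy, +18.8 kcal/mol is the shift of the trimethylsilyl member's reaction energy and +17.4 kcal/mol that of the hydrogen member's: the difference goes from +2.5 kcal/mol to +1.1 kcal/mol, a change of 1.4 kcal/mol.

For 329 pairs from 315 reactions of the class, one reaction energy shifts by 17.5 kcal/mol and a pair's difference by 0.5 kcal/mol (median sizes); in eight pairs out of ten the difference changes by 1.3 kcal/mol at most; for the 261 pairs that can be ranked in electronic energy, the ranking in free energy is the same in 231, reversed in none and too close to call in 30; that count includes this pair.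

For a pair of the class that was not counted, the difference in electronic energy serves as the estimate in free energy, to within 1.3 kcal/mol eight times out of ten; the ranking is kept in 231 of 261 ranked pairs; for a single reaction energy the median shift is 17.5 kcal/mol, two times the difference's 0.5 kcal/mol or more; the counts compare one setting with the other and give no verdict on the harmonic treatment.

In this pair the difference changes by 1.4 kcal/mol, outside the rule's 1.3 kcal/mol; and the trimethylsilyl member keeps the lower reaction energy from electronic energy to free energy.

How often such an estimate holds was counted on some computed cases of the class; for further cases it may hold less often.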